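The groups on and next to the reacting atoms can be read off the reaction as drawn: `CCC[C@@H:2]([CH2:3][CH:5]=[CH2:6])[CH:1]=[CH2:9]>>CCC/[CH:2]=[CH:1]/[CH2:9][CH2:6][CH:5]=[CH2:3]`. As drawn, from left to right, this step is a Cope rearrangement. The reactant is an open-chain diene whose six reacting carbons lie in an unbranched line: C9, C1, C2, C3, C5 and C6. Its two carbon-carbon double bonds, C1-C9 and C6-C5, stand at the two ends of that line, and C2 and C3 lie between them. C2 is the one substituted atom among the six: it bears a propyl group, a hydrogen, the vinyl group made up of C1 and C9, and C3. These four groups differ, and C2 is a stereocentre. C3 is a methylene group that links C2 to C5. C1 and C5 each carry one hydrogen, and C9 and C6 are unsubstituted methylene ends. One bond forms and one breaks: the new bond C6-C9 joins the two methylene ends, and C3-C2, the link between the two double bonds, breaks. C5-C3 rises to a double bond and C2-C1 rises to a double bond, while C6-C5 drops to a single bond and C1-C9 drops to a single bond. In the calculation, the reacting atoms at the saddle point form a ring of six atoms, a chair. The product is a straight chain of nine carbons with no stereocentre. C3 is now a methylene end on C5, and the propyl group on C2 stands trans to C9 across the new double bond C2-C1. Counted from the reactant at its lowest located minimum: electronic energies, gas phase, geometries from B3LYP-D3(BJ)/def2-SVP throughout. At M06-2X/def2-TZVP this step's barrier is 35.3 kcal/mol, at ωB97M-V/def2-TZVP 37.7 kcal/mol: a move by +2.4 kcal/mol. Eight of ten of the 506 steps of its class computed alike show a move between +1.8 kcal/mol and +2.8 kcal/mol, with a median of +2.2 kcal/mol: this step lies inside that span. What to allow for on a next step of this class computed alike: 0.6 kcal/mol around the barrier at M06-2X/def2-TZVP with the class's median added, as in eight of ten or more of these steps. For this step too the sum came within the allowance: 37.5 kcal/mol, 0.2 kcal/mol from its barrier at ωB97M-V/def2-TZVP.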